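Two new bonds have to be made in `C[C:5]#[N+:7][CH2-:3].Fc1ccc([C:9]#[CH:1])cc1>>C[C:5]1=[N:7][CH2:3][C:9](c2ccc(F)cc2)=[CH:1]1`: C5-C1 and C3-C9. No bond is drawn as breaking. C1-C9 and C5-N7, triple bonds on the left of the arrow, stand as double bonds on the right. The drawn product carries a five-membered ring with one nitrogen in it. The step drawn here, read from left to right, is a 1,3-dipolar cycloaddition of a nitrile ylide to an alkyne.

A sceptic stops here and asks what "the barrier" of this step means. How many numbers belong to one saddle point? Which kind of energy is meant, which level of theory, which medium? Each of these has to be fixed before a figure can mean anything. The convention comes first: unless the sentence names something else, read every energy as electronic energy at ωB97M-V/def2-TZVP on geometries from B3LYP-D3(BJ)/def2-SVP in the gas phase and every barrier as measured from the separated molecules. On that reading the calculation gives a barrier that comes to 8.1 kcal/mol in electronic energy above the separated molecules at ωB97M-V/def2-TZVP//B3LYP-D3(BJ)/def2-SVP in the gas phase.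

What of the vibrations? Zero-point energy brings a barrier that comes to 8.6 kcal/mol in electronic energy with zero-point energy above the separated molecules at ωB97M-V/def2-TZVP//B3LYP-D3(BJ)/def2-SVP in the gas phase. And the enthalpy? The enthalpy of activation is the difference in heat content, at constant pressure, between the saddle point and the starting molecules. For this step that quantity appears as a barrier that comes to 8.5 kcal/mol in enthalpy above the separated molecules at ωB97M-V/def2-TZVP//B3LYP-D3(BJ)/def2-SVP in the gas phase.

Free energy is the next thing to ask about, and it needs two further choices: how the low modes are treated, and which standard state applies. The plain treatment yields a barrier that comes to 19.1 kcal/mol in free energy (harmonic, 1 atm) above the separated molecules at ωB97M-V/def2-TZVP//B3LYP-D3(BJ)/def2-SVP in the gas phase. A change of standard state alone leaves a barrier that comes to 17.2 kcal/mol in free energy (harmonic, 1 M) above the separated molecules at ωB97M-V/def2-TZVP//B3LYP-D3(BJ)/def2-SVP in the gas phase. Treating the low modes differently brings a barrier that comes to 20.5 kcal/mol in free energy (low modes after Grimme, 1 atm) above the separated molecules at ωB97M-V/def2-TZVP//B3LYP-D3(BJ)/def2-SVP in the gas phase. With both choices changed, the step has a barrier that comes to 18.7 kcal/mol in free energy (low modes after Grimme, 1 M) above the separated molecules at ωB97M-V/def2-TZVP//B3LYP-D3(BJ)/def2-SVP in the gas phase. Does the gap between the kinds of energy appear on another footing as well? At B3LYP-D3(BJ)/def2-SVP in the gas phase, free energy (low modes after Grimme, 1 M) in place of electronic energy raises the barrier, counted from the separated molecules, by 10.6 kcal/mol.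

What then of the electronic energy itself, held on one set of geometries? The barrier in electronic energy above the separated molecules in the gas phase, always with the saddle point and the minima on both sides as optimised at B3LYP-D3(BJ)/def2-SVP, comes to 4.8 kcal/mol at B3LYP-D3(BJ)/def2-SVP, 8.2 kcal/mol at M06-2X/def2-TZVP, 3.5 kcal/mol at PBE0-D3(BJ)/def2-SVP, 7.0 kcal/mol at ωB97X-D/def2-SVP and 8.1 kcal/mol at ωB97M-V/def2-TZVP. How far does each figure stand from the level that produced those geometries? To begin, from B3LYP-D3(BJ)/def2-SVP to M06-2X/def2-TZVP//B3LYP-D3(BJ)/def2-SVP the barrier, counted from the separated molecules, rises by 3.4 kcal/mol; both barriers are in electronic energy in the gas phase. Then, from B3LYP-D3(BJ)/def2-SVP to PBE0-D3(BJ)/def2-SVP//B3LYP-D3(BJ)/def2-SVP the barrier, counted from the separated molecules, falls by 1.3 kcal/mol; both barriers are in electronic energy in the gas phase. And from B3LYP-D3(BJ)/def2-SVP to ωB97X-D/def2-SVP//B3LYP-D3(BJ)/def2-SVP the barrier, counted from the separated molecules, rises by 2.2 kcal/mol; both barriers are in electronic energy in the gas phase.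

The last question concerns the surroundings: what does a continuum around the molecules do to the barrier? The barrier, counted from the separated molecules, rises by 1.2 kcal/mol on the way from the gas phase into a conductor-like polarizable continuum model of acetonitrile, at B3LYP-D3(BJ)/def2-SVP, in electronic energy. Next, the barrier, counted from the separated molecules, rises by 1.2 kcal/mol on the way from the gas phase into the SMD (solvation model based on density) continuum model of acetonitrile, at B3LYP-D3(BJ)/def2-SVP, in electronic energy. And the barrier, counted from the separated molecules, moves by 0.7 kcal/mol on the way from the gas phase into a conductor-like polarizable continuum model of toluene, at B3LYP-D3(BJ)/def2-SVP, in electronic energy: the two values count as about the same.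

Where does the step lead? The path shows a reaction energy of -89.8 kcal/mol in electronic energy between the minima at the two ends of the path at B3LYP-D3(BJ)/def2-SVP in the gas phase. It also shows a reaction energy of -93.8 kcal/mol in electronic energy between the minima at the two ends of the path at ωB97M-V/def2-TZVP//B3LYP-D3(BJ)/def2-SVP in the gas phase.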